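`C/[N:2]=[C:6](\C1CCC1)[O:4][c:5]1ccccc1`

Question: what happens to the shift of a phenyl group from oxygen to nitrogen when the group on C6 is a 4-cyanophenyl group in place of a cyclobutyl group?

That group on C6 is the single change between the two structures: `C/[N:2]=[C:6](/[O:4][c:5]1ccccc1)C1CCC1` carries the cyclobutyl group and `C/[N:2]=[C:6](/[O:4][c:5]1ccccc1)c1ccc(C#N)cc1` carries the 4-cyanophenyl group. Both reactants share a methyl group on N2 and a phenyl ring joined to O4 through C5. The labelled reaction of the first member is `C/[N:2]=[C:6](\C1CCC1)[O:4][c:5]1ccccc1>>C[N:2]([C:6](C1CCC1)=[O:4])[c:5]1ccccc1`. In each member, C5-N2 forms and C5-O4 breaks. C6-N2 drops to a single bond and O4-C6 rises to a double bond. C6 keeps the same three neighbours throughout. The varied group therefore stands on an atom that gains and loses no bond, though two of that atom's bonds change order, and it sits next to N2 and O4, the atoms between which C5 moves.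

This leaves three questions. How high is the barrier in each member? Does the transition state differ at C5, N2 or O4? And where does each step end?

For the energies that answer them, the level is ωB97M-V/def2-TZVP//B3LYP-D3(BJ)/def2-SVP in the gas phase and the energies are given in electronic energy, unless something else is named; a barrier is counted from the reactant at its lowest located minimum. In the calculation, the cyclobutyl member has a 40.5 kcal/mol barrier in electronic energy above the reactant at its lowest located minimum at ωB97M-V/def2-TZVP//B3LYP-D3(BJ)/def2-SVP in the gas phase for the cyclobutyl member. The 4-cyanophenyl member comes to a 41.5 kcal/mol barrier in electronic energy above the reactant at its lowest located minimum at ωB97M-V/def2-TZVP//B3LYP-D3(BJ)/def2-SVP in the gas phase for the 4-cyanophenyl member. Set side by side, the barrier in electronic energy above the reactant at its lowest located minimum at ωB97M-V/def2-TZVP//B3LYP-D3(BJ)/def2-SVP in the gas phase of the cyclobutyl member lies 1.1 kcal/mol below that of the 4-cyanophenyl member.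

Now the transition states. Take N2 to begin with: it holds the double bond to C6 in both reactants, and it is the atom that receives C5. How long is C5-N2 in each member? Then O4, the other neighbour of C6: how long is C5-O4 in each member? And what charge sits on each of the atoms involved? For these quantities, the bond orders are of Wiberg's kind, in the IAO basis and the charges are IAO charges, at B3LYP-D3(BJ)/def2-SVP. The optimised structures give a single answer to all of these questions: the two members are about the same in the C5-N2 distance, the C5-O4 distance, the charge on C5, the charge on O4 and the charge on N2, all at the transition state.

Where does each saddle point stand along its path? In the calculation, the transition state is central in both members.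

The step ends at `C[N:2]([C:6](=[O:4])C1CCC1)[c:5]1ccccc1` for one member and at `C[N:2]([C:6](=[O:4])c1ccc(C#N)cc1)[c:5]1ccccc1` for the other, with the carbon-oxygen double bond now in place on C6. For the energy of that final change, the reaction energy in electronic energy between the separate, relaxed molecules of the two sides at ωB97M-V/def2-TZVP//B3LYP-D3(BJ)/def2-SVP in the gas phase for the 4-cyanophenyl member, -20.7 kcal/mol, and that for the cyclobutyl member, -21.3 kcal/mol, are about the same.

One further comparison returns to the barriers, taken at the level of the geometries: the barrier in electronic energy above the reactant at its lowest located minimum at B3LYP-D3(BJ)/def2-SVP in the gas phase for the 4-cyanophenyl member, 40.5 kcal/mol, and that for the cyclobutyl member, 40.3 kcal/mol, are about the same.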